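In `C[CH:9](C)[CH:8](N)[NH:6]O.[O:4]=[CH2:2]>>C[CH:9](C)[CH2:2][OH:4].N/[CH:8]=[N:6]\O`, the open-chain reactant has C8 bearing an amino group, one hydrogen and two reacting neighbours, C9 and N6. The bonds that change in this step: a carbon-carbon bond forms, a hydrogen-oxygen bond forms, a carbon-carbon bond breaks, a hydrogen-nitrogen bond breaks, a carbon-nitrogen single bond becomes a double bond and a carbon-oxygen double bond becomes a single bond; the members of its class, steps that start from two molecules, drawn from a public data set and recomputed here, share this pattern. Membership goes by the changing bonds and by which of them share an atom, not by what else the molecules bear; the largest member has 10 non-hydrogen atoms. C9 is the central carbon of an isopropyl group, with two methyl groups and one hydrogen. N6 bears a hydroxyl group and H6. The second reactant is formaldehyde, with C2 doubly bonded to O4 and two hydrogens on C2; O4 bears no hydrogen in this molecule. C9-C8 breaks and C9-C2 forms, so the isopropyl carbon is bonded to C2 in place of C8. H6-N6 breaks and O4-H6 forms, so H6 is bonded to the formaldehyde oxygen in place of the nitrogen. In the same step C8-N6 rises to a double bond and C2-O4 drops to a single bond. At the saddle point the reacting atoms C9, C8, N6, H6, O4 and C2 form a ring of six atoms. The products are two molecules: a primary alcohol, whose new methylene link C2 joins the isopropyl carbon to a hydroxyl group, and an amidoxime, in which C8 bears the amino group and one hydrogen and N6 bears the hydroxyl group. B3LYP-D3(BJ)/def2-SVP for energies, geometries and harmonic frequencies alike, ideal gases at 298.15 K and 1 atm each; in this class two molecules meet at the saddle point, and barriers count from the separated molecules. To reach a free energy of activation the electronic barrier is corrected for zero-point energy, for thermal enthalpy and, through minus the temperature times its change, for entropy. This step's barrier: 51.0 kcal/mol in electronic energy, 61.1 kcal/mol in free energy; the correction is +10.1 kcal/mol. Two molecules become one unit at the saddle point, so free motion turns into vibration: the entropy term alone comes to +10.9 kcal/mol. The class is counted over 92 steps: their median correction is +11.3 kcal/mol, and four in five of them fall between +9.6 kcal/mol and +12.6 kcal/mol; the step told here lies inside that range. To estimate a further step of this class, add 11.3 kcal/mol to its electronic barrier and expect to be within 1.7 kcal/mol, as for at least four in five counted steps. For this step the sum is 62.3 kcal/mol, the computed barrier 61.1 kcal/mol: a gap of 1.2 kcal/mol, inside the margin. On the same geometries the more reliable ωB97M-V/def2-TZVP gives this step an electronic barrier of 63.6 kcal/mol.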